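What is on the page? `C(N1CCCCC1)c1cc2c(cc1)[nH]c(-c1[c:6]([nH:5]c3ccc(cc3c1)-n1nccn1)=[O:9])c2.C[OH:8]>>n1ccnn1-c1cc2c([n:5][c:6](c(-c3[nH]c4ccc(cc4c3)CN3CCCCC3)c2)[OH:9])cc1.C[OH:8]`

The forecaster's first thought was that the methanol should bridge the amide unit of the substrate. The forecaster was given the structures, the bonds that change, the method and what was asked, but no number.

The change drawn is a proton shift from a nitrogen to the oxygen of the carbonyl group beside it, with methanol carrying the proton.

What can be read off the drawing? The substrate carries H5 on N5, and N5 is bonded to C6, which bears O9. The methanol carries H8 on O8. In the products the former H8 stands on O9 and the former H5 on O8. The bonds O9-H8 and H5-O8 form, and N5-H5 and H8-O8 break. As drawn, O9-C6 becomes a single bond.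

What would the climb cost? The forecaster reasoned that a direct shift without the methanol would be very costly. It reasoned that the bridge should bring the barrier down. The forecaster expected the reaction to be somewhat uphill, and that should raise the barrier slightly. The forecaster thought that zero-point loss in two stretching modes should lower the barrier, while the tighter ring should add only a small entropy penalty.

Where should the protons stand at the transition state? The forecaster expected both protons near the middle of their transfers. The forecaster reasoned that H5 should be stretched well away from N5, since it would be moving toward the more electronegative oxygen O8. The forecaster expected H8 to be roughly centred between O8 and O9.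

The height of the climb is the first thing to establish.

Energies and structures are those of a neural network potential, OrbMol v2. The potential stands in for ωB97M-V/def2-TZVPD. Each electronic energy holds a correction from a small network taught on similar steps at the potential's target DFT level.

Counting starts at the complex of both partners, in gas-phase free energy (low modes treated after Grimme, 298 K, 1 atm).

For the substrate and the methanol, the calculation arrives at an activation barrier of 14.1 kcal/mol. A single arrangement and conformer of the partners was followed, and a lower one is not ruled out.

The blind forecast of 13.0 kcal/mol for the barrier came out 1.1 kcal/mol too low.

How do the two sides of the step compare? The computed figure is a reaction energy that comes to 4.7 kcal/mol between the path's two minima, where the products stay together as one complex.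

How much of each changing bond is present at the saddle point? Wiberg bond orders come from GFN2-xTB. For the two bonds that break, the transition state has an N5-H5 bond order of 0.44 at the saddle point and an H8-O8 bond order of 0.41. For the two bonds that form, it has an O9-H8 bond order of 0.42 and an H5-O8 bond order of 0.43. The carbon-oxygen bond at C6 stands at an O9-C6 bond order of 1.35.

And how long are these bonds? The reactant shows an N5-H5 separation of 1.02 Å at the start of the path, and the saddle point shows N5-H5 measuring 1.27 Å at the saddle point.

The guess of 1.29 Å for N5-H5 turned out 0.02 Å too long.

The methanol's own bond comes next: the reactant shows H8-O8 of length 0.98 Å at the reactant end, and the saddle point shows an H8-O8 length of 1.22 Å at the transition state.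

Two bonds remain, the ones that form. The product shows H5-O8 of length 0.98 Å at the end of the path and an O9-H8 distance of 0.99 Å at the path's product end. At the saddle point stands an H5-O8 distance of 1.23 Å at the saddle, beside an O9-H8 distance of 1.21 Å in the transition structure.

The forecast of 1.20 Å for O9-H8 ended up 0.01 Å too short. The thermal terms stem from the uncorrected potential.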